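Notes for later, on one carbonyl oxide. Start at the reactant end, with every bond as drawn: `CC1CCC[C:1](=[O+:7][O-:3])[CH2:6]CC1>>C[C@H]1CCC/[C:1]([O:7][OH:3])=[CH:6]\CC1`.

The left side is an eight-membered carbon ring with a methyl group on the ring carbon four ring bonds away from C1 in either direction. C1 is a ring atom, double-bonded to O7, and O7 is bonded to O3. O7 carries the formal plus charge, O3 the formal minus. C6 is a ring methylene next to C1, and H6 is one of its hydrogens. On the right side, the former H6 is bonded to O3, C1 carries the chain O7, O3, H6, and C6 is double-bonded to C1. Both formal charges are gone on that side.

As drawn, H6-O3 forms and H6-C6 breaks. Read from the drawing alone, C6-C1 rises to a double bond and C1-O7 drops to a single bond. The other ring bonds are drawn alike on both sides. Counting along the chain from C6, the atoms run C1, O7, O3, and O3 is the atom that takes H6.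

The step drawn here, read from left to right, is a 1,4-shift of a hydrogen from the syn alkyl group of a carbonyl oxide to its end oxygen. Hydrogen shifts across the eight-membered ring were not computed, so the 1,4-shift is not shown to be the fastest path of this carbonyl oxide.

What the drawing leaves open is the energy of that hand-over and the place of its saddle point on the path. Ground rules for the numbers: unless something else is named, an energy here is an electronic energy at B3LYP-D3(BJ)/def2-SVP in the gas phase and a barrier is counted from the minimum at the reactant end of the path. Bond orders are Wiberg bond orders in the IAO basis.

H6 is the atom to watch, between C6 and O3: at 25% of the stretch of the path in which the bonds change, the electronic energy at B3LYP-D3(BJ)/def2-SVP in the gas phase is 11.8 kcal/mol above the minimum at the reactant end of the path, with H6-O3 at 1.59 Å (bond order 0.18), H6-C6 at 1.19 Å (0.70).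

Where does the transition state lie? The transition state comes at 37% of the stretch of the path in which the bonds change.

What do H6-O3 and H6-C6 look like there? At 37% of the stretch of the path in which the bonds change, the electronic energy at B3LYP-D3(BJ)/def2-SVP in the gas phase is 15.6 kcal/mol above the minimum at the reactant end of the path, with H6-O3 at 1.37 Å (bond order 0.37), H6-C6 at 1.35 Å (0.50).

How high is that saddle point? The calculation puts the climb at a barrier of 15.6 kcal/mol in electronic energy above the minimum at the reactant end of the path at B3LYP-D3(BJ)/def2-SVP in the gas phase. Beside it stands a barrier of 16.1 kcal/mol in electronic energy above the minimum at the reactant end of the path at ωB97M-V/def2-TZVP//B3LYP-D3(BJ)/def2-SVP in the gas phase.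

How far have the two bonds come there, counted in bond order? The two forming and breaking bonds have made 43% of their change in bond order at the transition state, on average: by that measure (under 40% early, over 60% late) it is central; where it lies on the way, in per cent of the stretch, is another measure.

Now H6 again, between C6 and O3: at 98% of the stretch of the path in which the bonds change, the electronic energy at B3LYP-D3(BJ)/def2-SVP in the gas phase is 8.2 kcal/mol below the minimum at the reactant end of the path, with H6-O3 at 0.98 Å (bond order 0.81), H6-C6 at 2.06 Å (0.04).

From the point at 98% of that stretch the energy has 6.1 kcal/mol yet to fall to the minimum at the product end of the path. The step has a -14.3 kcal/mol reaction energy in electronic energy between the minima at the two ends of the path at B3LYP-D3(BJ)/def2-SVP in the gas phase.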